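Acetyl and methyl groups occupy the nitrogen chain of one reactant, and a methoxymethyl group occupies one alkene carbon of the other, as drawn in `CC(=O)[N-:1]/[N+:4](C)=[N:6]/C.COC[CH:8]=[CH2:2]>>COC[C@H:8]1[N:1](C(C)=O)[N:4](C)[N:6](C)[CH2:2]1`. As drawn, from left to right, this step is a 1,3-dipolar cycloaddition of an azimine to an alkene.

The azimine `CC(=O)[N-:1]/[N+:4](C)=[N:6]/C` is an open chain of three nitrogens: N1, N4 and N6. N1 stands at one end of the chain; it carries the formal negative charge and the acetyl group, whose carbonyl carbon is bonded directly to it. N4, the central nitrogen, carries the formal positive charge and a methyl group. N6 stands at the other end and carries a methyl group. N6-N4 is the double bond of the chain, and a single bond joins N1 to N4. The alkene `COC[CH:8]=[CH2:2]` has two reacting carbons. C2 is a methylene end with two hydrogens. C8 bears one hydrogen and the methoxymethyl group, whose methylene stands between C8 and the ether oxygen. C2-C8 is the double bond.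

Two bonds form in this step, each between an end of the nitrogen chain and an alkene carbon. N6-C2 forms between the methyl-bearing nitrogen and the methylene end, and N1-C8 forms between the acetyl-bearing nitrogen and the substituted carbon. In the same step, N6-N4 drops to a single bond and C2-C8 drops to a single bond. The ether oxygen and the acetyl carbonyl take no part in these changes. The transition state computed for this step has the endo shape. The product `COC[C@@H:8]1[CH2:2][N:6](C)[N:4](C)[N:1]1C(C)=O` holds a new five-membered ring of three nitrogens and two carbons, and the formal charges on N1 and N4 are gone; C8 is now a stereocentre.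

Barriers from the separated molecules, in electronic energy, in the gas phase, on geometries optimised at B3LYP-D3(BJ)/def2-SVP. This step's barrier reads 13.7 kcal/mol at B3LYP/def2-SVP and 3.6 kcal/mol at B3LYP-D3(BJ)/def2-SVP, a move by -10.1 kcal/mol. Among the 154 steps of its class computed alike the median move is -10.3 kcal/mol; between -11.6 kcal/mol and -8.5 kcal/mol lie eight of ten: this step lies inside that span. Add the class's median to a barrier at B3LYP/def2-SVP: in eight of ten or more of these steps the sum lay within 1.8 kcal/mol of the barrier at B3LYP-D3(BJ)/def2-SVP; on a next step of the class allow for as much. Tried on this step: 3.4 kcal/mol expected, 3.6 kcal/mol found at B3LYP-D3(BJ)/def2-SVP: off by 0.2 kcal/mol, inside the allowance. This step's barrier is better taken from ωB97M-V/def2-TZVP, which on the same geometries gives 12.2 kcal/mol.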